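The methylthio member, `COC(=O)C[C:7]#[N+:9][S-:6].CS[CH:5]=[CH2:8]>>COC(=O)C[C:7]1=[N:9][S:6][CH2:8][C@@H:5]1SC`, has the sulfur of its methylthio group bonded directly to C5. The cyanomethyl member, `COC(=O)C[C:7]#[N+:9][S-:6].N#CC[CH:5]=[CH2:8]>>COC(=O)C[C:7]1=[N:9][S:6][CH2:8][C@@H:5]1CC#N`, has a methylene carbon on C5, and the cyano group is bonded to that carbon. C8 is the unsubstituted methylene end of the alkene in both reactions. The other reactant, `COC(=O)C[C:7]#[N+:9][S-:6]`, is the same in both and carries the ester group on the chain at C7. In both reactions C7-C5 forms and S6-C8 forms. Each product as drawn contains a five-membered ring. The group that varies therefore stands on C5, an atom that gains a bond.

The forecaster reasoned that the cyano group would act only inductively across the saturated carbon. It expected that alkene to behave nearly like an unactivated terminal alkene. The forecaster reasoned that the sulfur lone pair of the other alkene would conjugate with the double bond and raise its highest occupied orbital. The forecaster assumed a low-lying empty orbital on the other reactant with a large lobe on sulfur, mistaking sulfur for the electrophilic end, which in a nitrile sulfide is the carbon, C7. C8 should then be the electron-rich terminus and, on that mistaken premise, pair favourably with S6. The forecaster concluded that the methylthio member would have the lower barrier by a moderate margin.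

The level is ωB97M-V/def2-TZVP//B3LYP-D3(BJ)/def2-SVP in the gas phase and the energies are given in electronic energy, unless something else is named; a barrier is counted from the separated molecules. The blind forecast that the methylthio member would have the lower barrier does not hold: the barrier in electronic energy above the separated molecules at ωB97M-V/def2-TZVP//B3LYP-D3(BJ)/def2-SVP in the gas phase for the methylthio member, 9.2 kcal/mol, is higher than that for the cyanomethyl member, 7.4 kcal/mol. For the size of the gap, the blind forecast of 2.0 kcal/mol for the gap by which the methylthio member would lie below the other, both barriers taken in electronic energy above the separated molecules at ωB97M-V/def2-TZVP//B3LYP-D3(BJ)/def2-SVP in the gas phase, came out 3.8 kcal/mol too large. In the calculation, the barrier in electronic energy above the separated molecules at ωB97M-V/def2-TZVP//B3LYP-D3(BJ)/def2-SVP in the gas phase of the cyanomethyl member lies 1.8 kcal/mol below that of the methylthio member. The barrier in electronic energy above the separated molecules at B3LYP-D3(BJ)/def2-SVP in the gas phase for the methylthio member, 3.4 kcal/mol, is higher than that for the cyanomethyl member, 1.2 kcal/mol.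

Next come the transition states of the two members. The bond orders are of Wiberg's kind, in the IAO basis and the charges are IAO charges, at B3LYP-D3(BJ)/def2-SVP. The varied group sits on C5, and the bond to ask about is C7-C5; then comes S6-C8. At the transition state of the methylthio member, S6-C8 and C7-C5 are about equally far along, and S6-C8 and C7-C5 are about equally far along at the transition state of the cyanomethyl member. The transition state is early in both members. The two members are about the same in the C7-C5 distance, the S6-C8 distance, the charge on C7 and the charge on C8, all at the transition state. At the end of the step, the reaction energy in electronic energy between the separate, relaxed molecules of the two sides at ωB97M-V/def2-TZVP//B3LYP-D3(BJ)/def2-SVP in the gas phase for the methylthio member, -54.7 kcal/mol, and that for the cyanomethyl member, -55.2 kcal/mol, are about the same.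

Two charges set the members apart. On C5, the atom bearing the group, the charge on C5 at the transition state of the methylthio member, -0.28 e, is more negative than that at the transition state of the cyanomethyl member, -0.17 e. At the sulfur end of the forming ring, the charge on S6 at the transition state of the methylthio member, 0.02 e, is more negative than that at the transition state of the cyanomethyl member, 0.06 e. Does the charge on S6 go along with the barrier in this pair?

In this pair the lower barrier in electronic energy above the separated molecules at ωB97M-V/def2-TZVP//B3LYP-D3(BJ)/def2-SVP in the gas phase goes with the more positive charge on S6 at the transition state.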